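I start where I start with any drawn reaction, with what hangs on the atoms that have to react: `[CH:9]#[N+:2][O-:1].CN(C)[C:4]#[N:5]>>CN(C)[c:4]1[o:1][n:2][cH:9][n:5]1`. On the left-hand molecule, `[CH:9]#[N+:2][O-:1]`, the carbon C9 carries one hydrogen and no other group. C9 is triply bonded to N2, N2 carries the formal plus charge, and O1, attached to N2, carries the formal minus charge. O1 has no other neighbour. On the right-hand molecule, `CN(C)[C:4]#[N:5]`, the carbon C4 carries a dimethylamino group: a nitrogen with two methyl groups, attached straight to C4. C4 is triply bonded to N5, and N5 is the open end of this cyano group, with no other neighbour. So each molecule brings a carbon and a second reacting atom, and the substituent picture is plain: one hydrogen at C9, one dimethylamino group at C4, and nothing on N2, O1 or N5.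

The step drawn here, read from left to right, is a 1,3-dipolar cycloaddition of a nitrile oxide to a nitrile.

Now the account of the bonds, reading from the product, `CN(C)[c:4]1[o:1][n:2][cH:9][n:5]1`. Two new bonds form: C9-N5 joins the carbon of the nitrile oxide to the open nitrogen of the cyano group, and O1-C4 joins the oxygen to the carbon that holds the dimethylamino group. The triple bond C9-N2 drops to a double bond, and the triple bond N5-C4 drops to a double bond in the drawing of the product. N2-O1 is drawn as a single bond on both sides. The product has one ring of five atoms, with three heteroatoms and two carbons. Walking round it, O1 stands between N2 and C4, and N5 stands between C4 and C9. The formal charges of the left-hand molecule are gone from the drawn product. C9 still holds its hydrogen, and C4 still holds its dimethylamino group, now as a substituent on the ring. At the saddle point the reacting atoms form a ring of five atoms.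

How far a bond has come means the share that it has made of its change in Wiberg bond order between the path's two ends; energies are electronic, at B3LYP-D3(BJ)/def2-SVP, in the gas phase, counted from the complex of the two partners. 19.7 kcal/mol up to the saddle point, -55.8 kcal/mol from end to end of the path. The saddle point in numbers: C9-N5 1.93 Å (bond order 0.39) and O1-C4 2.56 Å (bond order 0.13). There the two forming bonds have come 21% of their way on the mean; in its class, 59 steps computed alike, the median is 21% and eight of ten lie between 19% and 23%: this step lies inside that span. Cut in two at their median reaction energy, -52.5 kcal/mol, these steps part so: the more downhill half has its saddle points at a median of 20%, the other half at 22%: in this class the bonds have come less far at the saddle points of the more downhill steps; this step is of the more downhill half. Taken class by class, 154 classes computed alike: the classes' saddle points lie at a median of 26% in the third with the most downhill median reaction energies (-108.0 kcal/mol to -35.0 kcal/mol), 39% in the middle third, 51% in the third at the uphill end (-10.0 kcal/mol to +38.3 kcal/mol); this step's class, at -52.5 kcal/mol, belongs to the first third; for related steps textbooks know this direction, the more downhill the earlier the saddle point, as the Hammond postulate. Eight of ten or more of the steps of this step's class keep within 2 points of its median; allow for as much on a next step of the class; less far the more downhill that next step is.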